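`C[C:6]#[N+:9][CH2-:2].C[C:4](CF)=[O:5]`

Same in both: the ketone `C[C:4](=[O:5])CF`, with C4 as its carbonyl carbon, O5 as its carbonyl oxygen, and a methyl and a fluoromethyl group on C4. Same too is the connectivity of the other partner: C6 is triple-bonded to N9, N9 bears a formal positive charge, and the methylene end C2 bears a formal negative charge. The methyl member as drawn: `C[C:6]#[N+:9][CH2-:2].C[C:4](CF)=[O:5]>>C[C:6]1=[N:9][CH2:2][O:5][C@@:4]1(C)CF`. Both reactions make C6-C4 and C2-O5 in the same step, and C4-O5 drops to a single bond while C6-N9 drops to a double bond. The product has a five-membered ring holding one oxygen and one nitrogen.

The one thing that differs is the group on C6: a methyl in `[CH2-:2][N+:9]#[C:6]C`, a hydrogen in `[CH:6]#[N+:9][CH2-:2]`. The change therefore sits directly on an atom that gains a bond. C6 is one end of C6-C4. The other new bond, C2-O5, starts at the methylene end, two bonds from C6 through N9.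

Before the open points, a convention: by bond order is meant the Wiberg bond order in the IAO basis, by charge the IAO charge, at B3LYP-D3(BJ)/def2-SVP. Now the questions. What does swapping hydrogen for methyl on C6 do to the barrier? Which new bond has come further in each member? Does the charge on C6 differ between the two? Where does each step end?

The barrier comes first, and for that, unless the sentence names something else, read every energy as electronic energy at ωB97M-V/def2-TZVP on geometries from B3LYP-D3(BJ)/def2-SVP in the gas phase and every barrier as measured from the separated molecules. Going through the pair, from the hydrogen member to the methyl member the barrier in electronic energy above the separated molecules at ωB97M-V/def2-TZVP//B3LYP-D3(BJ)/def2-SVP in the gas phase goes down by 2.7 kcal/mol, from 1.8 kcal/mol to -0.9 kcal/mol.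

Now the two transition states, looked at one after the other. For their place on the path, the transition state is early in both members.

C6 carries the changed group. The bond to ask about next is C6-C4, and the bond to set it against is C2-O5. Taking the members in turn, C6-C4 is further along than C2-O5 at the transition state of the hydrogen member, and at the transition state of the methyl member, C6-C4 is further along than C2-O5. Side by side, the two members are about the same in the share of its change in bond order that C6-C4 has made, the share of its change in bond order that C2-O5 has made, the charge on C2, the charge on C4 and the charge on O5, all at the transition state.

That leaves C6 itself, the atom that holds the methyl or the hydrogen. In the calculation, the charge on C6 at the transition state of the methyl member, 0.08 e, is more positive than that at the transition state of the hydrogen member, -0.07 e.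

On to the products, each with its new ring closed. Comparing the two ends of the path, the reaction energy in electronic energy between the separate, relaxed molecules of the two sides at ωB97M-V/def2-TZVP//B3LYP-D3(BJ)/def2-SVP in the gas phase for the methyl member, -61.8 kcal/mol, is lower than that for the hydrogen member, -59.0 kcal/mol.

One last pair of barriers for the same two members, worth keeping beside the first pair: the barrier in electronic energy above the separated molecules at B3LYP-D3(BJ)/def2-SVP in the gas phase for the hydrogen member, 0.2 kcal/mol, is higher than that for the methyl member, -3.5 kcal/mol.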